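Start with the groups on and next to the reacting atoms, as drawn in `[H]/[N:4]=[C:1](\[C:3](=O)O)[CH:8]=[C:9](N)N>>N[C:9](N)([C:3](=O)O)[CH:8]=[C:1]=[NH:4]`. On the left, C1 has three neighbours: the imine nitrogen N4, which bears one hydrogen, the carboxylic acid carbon C3, and C8. Beside it, C8 bears one hydrogen and is double-bonded to C9, and C9 carries two amino groups. The steps of its class are taken from two public data sets and computed anew: those in which the same pattern of bonds between the same elements forms, breaks and changes in order.

What changes between the two sides? Look at C3: on the left you find it attached to C1, on the right to C9. The carboxylic acid group has changed carbon, passing across C8, and it stays whole. C3-C9 forms and C3-C1 breaks. And what becomes of the double bond between C8 and C9? C9-C8 drops to a single bond, and C1-C8 rises to a double bond. What about C1-N4? You see it drawn as a double bond on both sides, and N4 keeps its hydrogen. The two amino groups stay on C9 throughout, and C8 keeps its hydrogen too.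

What is new in the product? C9 now bears four single bonds, to its two amino groups, to C3 and to C8. C1 now bears two double bonds, one to C8 and one to N4, and the chain C8, C1, N4 is a ketenimine. And the shape of the step itself? At the saddle point, four of the five labelled atoms form a ring, C1, C3, C9 and C8, and C1-N4 lies outside it.

Electronic energies in the gas phase, barriers from the minimum at the reactant end of the path; both levels on geometries from B3LYP-D3(BJ)/def2-SVP. 71.1 kcal/mol at M06-2X/def2-TZVP, 70.6 kcal/mol at ωB97M-V/def2-TZVP: this step's barrier moves by -0.5 kcal/mol between the two. Among the 808 steps of its class computed alike the median move is +0.4 kcal/mol; between -1.1 kcal/mol and +2.2 kcal/mol lie eight of ten: this step lies inside that span. A small median move, +0.4 kcal/mol: what counts on a next step of this class computed alike is the allowance, 1.8 kcal/mol around the barrier at M06-2X/def2-TZVP with the median added: it held in eight of ten or more of these steps. This step's own sum, 71.5 kcal/mol, misses its barrier at ωB97M-V/def2-TZVP by 0.9 kcal/mol: within the allowance; with nothing added the two barriers lie 0.5 kcal/mol apart; this step is one of the 808 steps counted.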